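`Clc1cccc([C@H:6]([CH:9]=[CH2:7])[O:4][C:2]#[N:3])c1`

C6 is a stereocentre that bears one hydrogen, an aryl ring with a chlorine meta to the point of attachment, a vinyl group and the oxygen O4 of a cyanate group. The reaction as drawn is `Clc1cccc([C@H:6]([CH:9]=[CH2:7])[O:4][C:2]#[N:3])c1>>Clc1cccc(/[CH:6]=[CH:9]\[CH2:7][N:3]=[C:2]=[O:4])c1`. The step drawn here, read from left to right, is a [3,3]-sigmatropic rearrangement of an allylic cyanate or thiocyanate to an isocyanate or isothiocyanate.

In the reactant, the cyanate group is a short chain: O4 is singly bonded to C6 and to C2, and C2 is triply bonded to the terminal nitrogen N3. The vinyl group consists of C9, which carries one hydrogen, and the terminal methylene carbon C7, joined by a double bond. C9 stands directly on C6, so N3, C2, O4, C6, C9 and C7 make up one unbroken chain with N3 and C7 as its ends. Between these ends, the new bond N3-C7 forms. Within the chain, O4-C6 breaks. The four remaining bonds of the chain change their order. C2-O4 rises to a double bond, and C6-C9 rises to a double bond. N3-C2 drops from a triple to a double bond, and C9-C7 drops to a single bond. At the saddle point the reacting atoms form a ring of six atoms. The aryl ring and its chlorine keep all their bonds. New in the product are an isocyanate group on the methylene carbon C7 and a double bond between C6 and C9, drawn with the aryl ring and C7 cis; the stereocentre is gone.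

Electronic energies in the gas phase, barriers from the reactant at its lowest located minimum; both levels on geometries from B3LYP-D3(BJ)/def2-SVP. The barrier of this step: 12.3 kcal/mol at B3LYP-D3(BJ)/def2-SVP; 10.5 kcal/mol at B3LYP-D3(BJ)/def2-TZVP; the move, -1.8 kcal/mol. Of its class 165 steps are computed alike: for them that move has a median of -2.1 kcal/mol, and eight of ten lie between -2.6 kcal/mol and -0.8 kcal/mol: this step lies inside that span. For a next step of this class computed alike: add the class's median to the barrier at B3LYP-D3(BJ)/def2-SVP and allow for 1.3 kcal/mol: so near the sum came to the barrier at B3LYP-D3(BJ)/def2-TZVP in eight of ten or more of these steps. This step's own sum, 10.2 kcal/mol, misses its barrier at B3LYP-D3(BJ)/def2-TZVP by 0.3 kcal/mol: within the allowance.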